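Start with what sits on the reacting atoms. In the diazo compound `CC[C:4](C)=[N+:1]=[N-:7]`, C4 carries an ethyl and a methyl group and is joined through N1 to the end nitrogen N7. In the vinyl ketone `O=C(C(F)(F)F)[CH:5]=[CH2:9]`, C5 bears the carbonyl group, which has a trifluoromethyl group on its other side, and C9 is a plain methylene end. Two new bonds, C4-C5 and N7-C9, join the partners into `CC[C@:4]1(C)[N:1]=[N:7][CH2:9][C@@H:5]1C(=O)C(F)(F)F`, whose ring has five members and keeps a double bond between its two nitrogens. At the saddle point the reacting atoms form a ring of five atoms, and the ketone is s-cis.

The forecaster reasoned that the two alkyl groups on C4 make this carbon a good nucleophile. It reasoned that the carbonyl and the trifluoromethyl group pull electron density out of the alkene. A quaternary centre next to the acyl-bearing carbon was expected to push the barrier back up somewhat. For the reaction energy, the forecaster argued that two pi bonds are exchanged for two sigma bonds, and it thought that the lost conjugation of the enone and the two substituted neighbours would take something off the gain.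

Now to the energies: the level is ωB97M-V/def2-TZVP//B3LYP-D3(BJ)/def2-SVP in the gas phase and the energies are given in electronic energy, unless something else is named; a barrier is counted from the separated molecules. For this saddle point the calculation gives a barrier of 2.8 kcal/mol in electronic energy above the separated molecules at ωB97M-V/def2-TZVP//B3LYP-D3(BJ)/def2-SVP in the gas phase. On the height of the climb, the blind forecast of 10.0 kcal/mol for the barrier in electronic energy above the separated molecules at ωB97M-V/def2-TZVP//B3LYP-D3(BJ)/def2-SVP in the gas phase came out 7.2 kcal/mol too high. The product side comes with a reaction energy in electronic energy between the separate, relaxed molecules of the two sides at ωB97M-V/def2-TZVP//B3LYP-D3(BJ)/def2-SVP in the gas phase that comes to -41.3 kcal/mol. The blind forecast of -36.0 kcal/mol for the reaction energy in electronic energy between the separate, relaxed molecules of the two sides at ωB97M-V/def2-TZVP//B3LYP-D3(BJ)/def2-SVP in the gas phase came out 5.3 kcal/mol too high.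

The same saddle point can be quoted in other kinds of energy. With vibrations included, one finds a barrier of 4.7 kcal/mol in electronic energy with zero-point energy above the separated molecules at ωB97M-V/def2-TZVP//B3LYP-D3(BJ)/def2-SVP in the gas phase, and next a barrier of 3.8 kcal/mol in enthalpy above the separated molecules at ωB97M-V/def2-TZVP//B3LYP-D3(BJ)/def2-SVP in the gas phase. The free energy is another matter, with a barrier of 18.6 kcal/mol in free energy (harmonic, 1 atm) above the separated molecules at ωB97M-V/def2-TZVP//B3LYP-D3(BJ)/def2-SVP in the gas phase. In Grimme's treatment of low modes, the entropy of each vibration is placed between that of a harmonic oscillator and that of a free rotor, closer to the rotor the softer the vibration, while zero-point energy and enthalpy stay harmonic. Treated this way, the step has a barrier of 19.0 kcal/mol in free energy (low modes after Grimme, 1 atm) above the separated molecules at ωB97M-V/def2-TZVP//B3LYP-D3(BJ)/def2-SVP in the gas phase. Changing the standard state as well leaves a barrier of 17.1 kcal/mol in free energy (low modes after Grimme, 1 M) above the separated molecules at ωB97M-V/def2-TZVP//B3LYP-D3(BJ)/def2-SVP in the gas phase.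

Last comes the level of theory: with the saddle point and the minima on both sides kept as optimised at B3LYP-D3(BJ)/def2-SVP, the barrier in electronic energy above the separated molecules in the gas phase comes to -1.7 kcal/mol at B3LYP-D3(BJ)/def2-SVP, 2.1 kcal/mol at B3LYP-D3(BJ)/def2-TZVP, 0.9 kcal/mol at M06-2X/6-311+G(d,p) and 2.8 kcal/mol at ωB97M-V/def2-TZVP.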